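What can be read off the drawing before any number is asked for? The reactant `FC(F)[C@@H:4]([CH:3]=[CH2:5])[O:6][C:1]#[N:7]` has a stereocentre at C4, and three groups sit on it: a difluoromethyl group, the vinyl group made of C3 and C5, and the oxygen O6 of a cyanate group. O6 is joined to C1, and C1 carries a triple bond to N7. The product `FC(F)/[CH:4]=[CH:3]/[CH2:5][N:7]=[C:1]=[O:6]` is an isocyanate whose nitrogen is attached to the methylene carbon C5. N7-C5 forms and O6-C4 breaks. C4-C3 and O6-C1 rise to double bonds, C3-C5 drops to a single bond, and C1-N7 drops from a triple to a double bond. The transition state holds the reacting atoms in a ring of six.

What would one expect from that alone? The forecaster reasoned that a cyclic shift of this kind should leave room for no intermediate, so that the path would run in one stage. It reasoned that the isocyanate should be the more stable partner, and that a strongly exothermic step should have an early transition state. The forecaster judged the cyanate oxygen to be a good leaving partner and the nitrogen of a linear cyano group a weak nucleophile, so that O6-C4 should change before N7-C5. The forecaster thought that the difluoromethyl group on C4 would push the barrier up somewhat, and that such shifts should still be facile.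

To test any of this, a convention has to be fixed: energies are given in electronic energy at B3LYP-D3(BJ)/def2-SVP in the gas phase, unless something else is named, and a barrier is counted from the minimum at the reactant end of the path. A second convention is needed for the bonds: the bond orders are of Wiberg's kind, in the IAO basis.

Where do the two atoms pairs stand at the start of the stretch, and what has been paid there? In the calculation, 3% into the stretch of the path in which the bonds change, the electronic energy at B3LYP-D3(BJ)/def2-SVP in the gas phase stands at 7.1 kcal/mol above the minimum at the reactant end of the path; N7-C5 is 2.77 Å long (bond order 0.03), O6-C4 is 1.57 Å long (0.76).

How high is the top? The path passes over a barrier in electronic energy above the minimum at the reactant end of the path at B3LYP-D3(BJ)/def2-SVP in the gas phase that comes to 14.4 kcal/mol. On the same geometries, a second level returns a barrier in electronic energy above the minimum at the reactant end of the path at ωB97M-V/def2-TZVP//B3LYP-D3(BJ)/def2-SVP in the gas phase that comes to 18.9 kcal/mol. Against the height, the blind forecast of 22.0 kcal/mol for the barrier in electronic energy above the minimum at the reactant end of the path at B3LYP-D3(BJ)/def2-SVP in the gas phase was 7.6 kcal/mol too high.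

Where on the stretch does that top lie? The transition state lies at 33% of the stretch of the path in which the bonds change. On its position, the blind forecast that the transition state would be early holds: judged by how far the bond changes have come, the transition state is early.

Which of the two bonds has moved on at that place? The computed bond orders say that at the transition state, O6-C4 is further along than N7-C5. For the carbon-oxygen bond, O6-C4 reaches half of its change at 28% of the stretch of the path in which the bonds change. For the carbon-nitrogen bond, N7-C5 reaches half of its change at 62% of that stretch. The blind forecast that O6-C4 would change before N7-C5 along the path holds: along the path O6-C4 changes before N7-C5.

What remains to look at beyond the top is the contact between nitrogen and the methylene carbon, and what is left between oxygen and the old stereocentre. There, 74% into the stretch of the path in which the bonds change, the electronic energy at B3LYP-D3(BJ)/def2-SVP in the gas phase stands at 0.4 kcal/mol below the minimum at the reactant end of the path; N7-C5 is 1.83 Å long (bond order 0.65), O6-C4 is 2.41 Å long (0.06).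

Does anything interrupt the run between the two ends? As to the shape of the path, the blind forecast that the path would run in one stage holds: the path has a single stage.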